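`COC(=O)[C:4]1=[CH:6][C@@H:3]2[C:7](=O)[O:2][C@H:9]1[C:8](CO)=[CH:5]2`

Start with the drawing in front of you and look at the two bridgehead carbons, C3 and C9. C9 carries the ring oxygen O2, and its neighbours are C4, which bears the ester group, and C8, which bears the hydroxymethyl group. C3 carries the carbonyl carbon C7, and its neighbours are C5 and C6. C4 is double-bonded to C6, and C8 is double-bonded to C5. O2 and C7 are bonded to each other, so a two-atom lactone bridge spans the ring. Count the carbons of that ring and you get six.

Here is the step as drawn: `COC(=O)[C:4]1=[CH:6][C@@H:3]2[C:7](=O)[O:2][C@H:9]1[C:8](CO)=[CH:5]2>>COC(=O)[c:4]1[cH:6][cH:3][cH:5][c:8](CO)[cH:9]1.O=[C:7]=[O:2]`. Which bonds have to go? C3-C7 breaks and C9-O2 breaks, and the bridge leaves as carbon dioxide. As drawn, from left to right, this step is a retro-Diels-Alder loss of carbon dioxide from the bicyclic adduct of a 2-pyrone and an alkyne.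

What would you forecast from the structures alone? The forecaster expected a large driving force from the new benzene ring and the departing carbon dioxide. That driving force should pull the transition state toward the reactant side, which would make it early. The forecaster judged C9-O2 the weaker and more polar of the two bonds. It expected C9-O2 to run ahead of C3-C7, and it reasoned that C3-C7 would stay costlier until the carbon-oxygen side had loosened. The forecaster expected one transition state and no intermediate, because the arriving benzene ring would collapse any would-be zwitterion. For the barrier, the forecaster reasoned that bond breaking would come before the ring could pay anything back, and that the benzene ring and the stable leaving molecule would lower the cost.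

Now to the path, and first to the terms: energies are given in electronic energy at B3LYP-D3(BJ)/def2-SVP in the gas phase, unless something else is named, and a barrier is counted from the minimum at the reactant end of the path. One more term: by bond order is meant the Wiberg bond order in the IAO basis.

How many stages does the path have? The blind forecast that the path would run in one stage holds: the path has a single stage.

Where does the transition state lie? The transition state comes at 35% of the stretch of the path in which the bonds change. Look at C3-C7 and C9-O2 at that point: 35% into the stretch of the path in which the bonds change, the electronic energy at B3LYP-D3(BJ)/def2-SVP in the gas phase stands at 14.9 kcal/mol above the minimum at the reactant end of the path; C3-C7 is 1.77 Å long (bond order 0.63), C9-O2 is 1.91 Å long (0.46).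

Which of the two bonds moves first? The blind forecast that C9-O2 would change before C3-C7 along the path has the numbers leaning in its favour: they put C9-O2 ahead, though not by enough on every measure for a firm call.

How far have the two bonds come at the saddle point? The blind forecast that the transition state would be early holds: the two breaking bonds have made 39% of their change in bond order at the transition state, on average: by that measure (under 40% early, over 60% late) it is early; where it lies on the way, in per cent of the stretch, is another measure.

How high is the climb? The climb comes out as a barrier of 19.6 kcal/mol in electronic energy above the minimum at the reactant end of the path at ωB97M-V/def2-TZVP//B3LYP-D3(BJ)/def2-SVP in the gas phase. On the path itself the figure is a barrier of 14.9 kcal/mol in electronic energy above the minimum at the reactant end of the path at B3LYP-D3(BJ)/def2-SVP in the gas phase. The blind forecast of 28.0 kcal/mol for the barrier in electronic energy above the minimum at the reactant end of the path at B3LYP-D3(BJ)/def2-SVP in the gas phase came out 13.1 kcal/mol too high.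

Stay with C3-C7 and C9-O2 once more: 77% into the stretch of the path in which the bonds change, the electronic energy at B3LYP-D3(BJ)/def2-SVP in the gas phase stands at 8.2 kcal/mol below the minimum at the reactant end of the path; C3-C7 is 2.18 Å long (bond order 0.17), C9-O2 is 2.22 Å long (0.07). The point at 77% of that stretch is not the path's end: its energy stands 45.7 kcal/mol above the minimum at the product end of the path. The calculation gives a reaction energy in electronic energy between the minima at the two ends of the path at B3LYP-D3(BJ)/def2-SVP in the gas phase that comes to -53.9 kcal/mol.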